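Between `C[Si](C)(C)[C:5](=[O:2])[CH:1]=[C:6]=[O:7]` and `C[C:3]#[CH:8]` two bonds have to be made: one from the acyl oxygen O2 to a carbon of the alkyne, the other from the ketene carbon C6 to the remaining alkyne carbon. No bond is drawn as breaking. The atoms C5, C1 and C6 stay joined in their chain, C3 and C8 stay joined to each other, and the two new bonds close a ring through these atoms and O2. The alkyne has two different ends, C3 bearing the methyl group and C8 bearing hydrogen, and the fork lies in that difference.

On the substituted carbon at acyl oxygen path, O2-C3 and C6-C8 form, as drawn in `C[Si](C)(C)[C:5](=[O:2])[CH:1]=[C:6]=[O:7].C[C:3]#[CH:8]>>C[Si](C)(C)[c:5]1[o:2][c:3](C)[cH:8][c:6](=[O:7])[cH:1]1`, and the product is `C[c:3]1[cH:8][c:6](=[O:7])[cH:1][c:5]([Si](C)(C)C)[o:2]1`. On the substituted carbon at ketene carbon path, O2-C8 and C6-C3 form, as drawn in `C[Si](C)(C)[C:5](=[O:2])[CH:1]=[C:6]=[O:7].C[C:3]#[CH:8]>>C[Si](C)(C)[c:5]1[o:2][cH:8][c:3](C)[c:6](=[O:7])[cH:1]1`, and the product is `Cc1coc([Si](C)(C)C)cc1=O`. Each product has a six-membered ring with one ring oxygen and a ring carbonyl, and the trimethylsilyl group stands on a ring carbon next to that oxygen. The two rings differ in the place of the methyl group alone: in one it stands on the carbon next to the ring oxygen, in the other on the carbon next to the ring carbonyl.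

Three questions are open. How far have the new bonds come at each transition state? How high is each barrier, counted from one common starting point? And what can be said of the two transition states side by side?

The bonds come first, and bond orders are Wiberg bond orders in the IAO basis, at B3LYP-D3(BJ)/def2-SVP. The optimised structure of the one saddle point shows lengths of 2.31 Å for O2-C3 and 2.05 Å for C6-C8 at the transition state of the substituted carbon at acyl oxygen path. O2-C3 has covered 13% of the way to its product bond order, while C6-C8 has covered 32% of the way to its product bond order. Turning to the rival saddle point, the calculation has lengths of 2.18 Å for O2-C8 and 2.15 Å for C6-C3 at the transition state of the substituted carbon at ketene carbon path. O2-C8 has covered 18% of the way to its product bond order, and C6-C3 has covered 29% of the way to its product bond order.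

Both saddle points now have to stand on one energy scale. Unless something else is named, an energy here is an electronic energy at ωB97M-V/def2-TZVP on geometries from B3LYP-D3(BJ)/def2-SVP in the gas phase, and a barrier is counted from the separated molecules. In the calculation, from the substituted carbon at acyl oxygen path to the substituted carbon at ketene carbon path the barrier in electronic energy above the separated molecules at ωB97M-V/def2-TZVP//B3LYP-D3(BJ)/def2-SVP in the gas phase goes up by 4.4 kcal/mol, from 19.7 kcal/mol to 24.1 kcal/mol. As the verdict of these two barriers, the substituted carbon at acyl oxygen path is favoured over the substituted carbon at ketene carbon path, of the paths computed.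

What, then, can be said of each transition state? Which of the two new bonds has come further at the saddle point that carries the oxygen bond to the methyl-bearing carbon? At the transition state of the substituted carbon at acyl oxygen path, O2-C3 is less advanced than C6-C8. And where do the two saddle points stand along their paths? The transition state is early in both paths.

What of the two products, relative to the starting molecules? The reaction energy in electronic energy between the separate, relaxed molecules of the two sides at ωB97M-V/def2-TZVP//B3LYP-D3(BJ)/def2-SVP in the gas phase on the substituted carbon at ketene carbon path, -60.8 kcal/mol, is higher than that on the substituted carbon at acyl oxygen path, -62.9 kcal/mol.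

One comparison remains, that of the two barriers at the level used for the geometries. The barrier in electronic energy above the separated molecules at B3LYP-D3(BJ)/def2-SVP in the gas phase on the substituted carbon at acyl oxygen path, 11.8 kcal/mol, is lower than that on the substituted carbon at ketene carbon path, 15.8 kcal/mol.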